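Which bonds between which labelled atoms have to be made, and which have to change, in `O=c1o[cH:3][c:8](C(F)(F)F)[cH:5][cH:2]1.C[C:6]#[C:1]C(F)(F)F>>C[C:6]1=[C:1](C(F)(F)F)[C@@H:2]2C(=O)O[C@H:3]1[C:8](C(F)(F)F)=[CH:5]2`?

The step drawn here, read from left to right, is a Diels-Alder reaction of a 2-pyrone with an alkyne.

Two new bonds have to be made: C2-C1 and C3-C6. Each joins a carbon of the ring to a carbon of the alkyne. Nothing between the labelled atoms breaks outright, and the remaining bonds change their order. C1-C6, the triple bond of the alkyne, drops to a double bond. In the ring as drawn, the double bonds lie between C2 and C5 and between C3 and C8. C2-C5 drops to a single bond, C8-C3 drops to a single bond, and C5-C8 rises to a double bond.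

What are the two partners? One is a pyrone, a six-membered ring of five carbons and one oxygen, with a carbonyl group in the ring. The ring oxygen is bonded to the carbonyl carbon and to C3, and the carbonyl carbon is bonded to C2. The atoms C2, C5, C8 and C3 form the chain between those two ends. The other partner is an alkyne of four carbons, in which C6 and C1 are the triply bonded pair.

What do the reacting atoms carry? C2 bears one hydrogen and stands next to the carbonyl carbon. C3 bears one hydrogen and stands next to the ring oxygen. C5 bears one hydrogen. C8 bears a trifluoromethyl group and stands between C3 and C5. On the alkyne, C1 bears a trifluoromethyl group and C6 bears a methyl group.

Which end of the alkyne meets which end of the chain? C1, with its trifluoromethyl group, bonds to C2, the carbon next to the carbonyl group. C6, with its methyl group, bonds to C3, the carbon next to the ring oxygen and to C8.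

What does the product look like? It is a bicycle. C2 and C3 each keep one hydrogen and are joined by three links: C1 and C6, C5 and C8, and the carbonyl carbon with the ring oxygen. The trifluoromethyl groups stand on C1 and C8, the methyl group stands on C6, and the two carbon-carbon double bonds are C1-C6 and C5-C8.

At B3LYP-D3(BJ)/def2-SVP in the gas phase: electronic energies, counted from the complex of the two partners; a bond's progress is the share made of its change in Wiberg bond order between the path's two ends. 24.1 kcal/mol up to the saddle point, -33.6 kcal/mol from end to end of the path. At the saddle point C2-C1 measures 2.25 Å (bond order 0.31) and C3-C6 measures 2.25 Å (bond order 0.31). The 234 steps of its class, computed alike, have a median of 33% for how far the two forming bonds have come at the saddle point, and eight of ten lie between 31% and 35%; here it is 32% on the mean: this step lies at the lower edge of that span, within a point of its end. Up to a reaction energy of -32.0 kcal/mol, their median, these steps make up the more downhill half, with saddle points at a median of 32%; the other half at 34%: in this class the bonds have come less far at the saddle points of the more downhill steps; this step is of the more downhill half. Three classes, computed alike and ordered by their median reaction energies, each with that median and, behind it, the median of how far the bonds have come at its saddle points: a Diels-Alder reaction with an alkyne as the dienophile, 78 steps: -54.9 kcal/mol, 29%; this step's class, 234 steps: -32.0 kcal/mol, 33%; a four-centre elimination of a hydrogen halide, 60 steps: +14.1 kcal/mol, 50%. Eight of ten or more of the steps of this step's class keep within 2 points of its median; allow for as much on a next step of the class; less far the more downhill that next step is.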